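`CO[C:1](=O)[CH-:8][N+:5](C)(C)[CH2:4][C:2](Br)=[CH2:6]`

The bond C6-C8 has to be made and the bond C4-N5 has to be broken in the step `CO[C:1](=O)[CH-:8][N+:5](C)(C)[CH2:4][C:2](Br)=[CH2:6]>>CO[C:1](=O)[C@@H:8]([CH2:6][C:2](Br)=[CH2:4])[N:5](C)C`. The step drawn here, read from left to right, is a [2,3]-sigmatropic rearrangement of an allylic sulfonium or ammonium ylide. The reactant is a single molecule with two formal charges on neighbouring atoms. N5 is positive and bears two methyl groups; C8 is negative and bears one hydrogen and the methyl ester group, whose carbonyl carbon is C1. The remaining substituent on N5 is the methylene carbon C4, which is joined to C2. C2 bears the bromine atom and is doubly bonded to the terminal methylene carbon C6. The reacting atoms thus form an open chain running C8, N5, C4, C2, C6, and the two ends of that chain, C8 and C6, are the atoms that become bonded. In the product, C6-C8 is the new bond and C4-N5 is lost, while C2-C4 rises to a double bond and C6-C2 drops to a single bond. C8 is now a stereocentre bearing hydrogen, the ester group, C6 and a neutral N5, and C4 is a terminal methylene carbon. Both barriers start from the reactant at its lowest located minimum; B3LYP-D3(BJ)/def2-SVP, gas phase, is the level of geometries, harmonic frequencies and energies alike; in this class one molecule passes through the saddle point. The zero-point energy is the vibrational energy left at absolute zero; the saddle point's share less the starting point's is added to the electronic barrier. The electronic barrier of this step, 5.1 kcal/mol, becomes 3.6 kcal/mol with zero-point energy: the correction amounts to -1.5 kcal/mol. The median of the corrections over 67 counted steps of this class is -0.9 kcal/mol; between -1.5 kcal/mol and -0.6 kcal/mol lie four of five; the step told here lies at the lower end of that range. An estimate for a further step of the class: its electronic barrier with 0.9 kcal/mol taken off, give or take 0.6 kcal/mol; at least four counted steps in five bear that out. Checked on this step itself: 4.2 kcal/mol from the rule, 3.6 kcal/mol from the calculation, a distance of 0.6 kcal/mol, inside the margin.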